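How far apart do two kinds of calculation put the barrier of a step like this one, and what should I allow for on a next step of its class?

Let us begin with the drawing and the groups on its reacting atoms: `N=[C:9]=[CH:4][CH2:8]O>>[H]/N=[CH:9]/[CH:4]=[CH:8]/O`. The steps of one class all share one pattern of changing bonds between the same elements; in this step a carbon-hydrogen bond forms, a carbon-hydrogen bond breaks, a carbon-carbon single bond becomes a double bond and a carbon-carbon double bond becomes a single bond; the members are steps that start from one molecule, taken from a public data set and computed anew. Of a structure only the changing bonds, and which of them have an atom in common, decide on membership; 8 non-hydrogen atoms is the largest member's size.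

The reactant, `N=[C:9]=[CH:4][CH2:8]O`, is a ketenimine. C9 is doubly bonded to the nitrogen and to C4, and it bears no hydrogen. The nitrogen and C4 each bear one hydrogen. C8, next to C4, carries the hydroxyl group and two hydrogens, one of them H8. In the step H8 passes from C8 to C9: the C8-H8 bond breaks and the C9-H8 bond forms. C8-C4 rises to a double bond and C4-C9 drops to a single bond. At the saddle point the reacting atoms C9, C4, C8 and H8 form a ring of four atoms. The product, `[H]/N=[CH:9]/[CH:4]=[CH:8]/O`, is an imine at C9, which now bears the former H8, and an enol at C8, which now bears the hydroxyl group and one hydrogen.

The geometries come from B3LYP-D3(BJ)/def2-SVP; the barriers, electronic energies in the gas phase, count from the minimum at the reactant end of the path. This step's barrier reads 60.8 kcal/mol at M06-2X/def2-TZVP and 59.5 kcal/mol at ωB97M-V/def2-TZVP, a move by -1.3 kcal/mol. In its class, 194 steps computed alike, the same change comes to -1.3 kcal/mol in the median and to between -1.9 kcal/mol and -0.7 kcal/mol in eight of ten: this step lies inside that span. Take the barrier at M06-2X/def2-TZVP of a next step computed alike and add the median of its class; the barrier at ωB97M-V/def2-TZVP should lie within 0.6 kcal/mol of that: of the steps counted, eight of ten or more bear that out. With nothing added this step's barriers at M06-2X/def2-TZVP and at ωB97M-V/def2-TZVP lie 1.3 kcal/mol apart; once the median is added the distance is 0.0 kcal/mol (the sum: 59.5 kcal/mol): within the allowance. This step belongs to the 194 steps counted.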